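`CO[C:6]1=[CH:7]C[CH:1]=[CH:4]1.CCC[CH:9]=[O:3]`

A methoxy group sits on C6, next to C7, and a ring methylene joins C7 to C1 in `CO[C:6]1=[CH:7]C[CH:1]=[CH:4]1.CCC[CH:9]=[O:3]>>CCC[C@@H:9]1[C@H:7]2C[C@H:1]([CH:4]=[C:6]2OC)[O:3]1`. On the other partner, C9 carries a propyl group and a hydrogen and is double-bonded to O3.

The step drawn here, read from left to right, is a hetero-Diels-Alder reaction of a diene with a heterodienophile.

Which bonds change? C7-C9 and C1-O3 form. C6-C4 rises to a double bond, and C7-C6, C4-C1 and C9-O3 drop to single bonds.

How high should the barrier be? The forecaster reasoned that a carbonyl partner would react sluggishly. It thought that the methoxy group would narrow the frontier gap somewhat. It reasoned that the locked diene ring should help. The forecaster judged that bending the diene ends and pyramidalising C9 would fix the barrier.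

How much energy should the step release? The forecaster reasoned that two pi bonds would be traded for two sigma bonds. It expected the strong carbonyl pi bond and the one-carbon bridge to keep the release below that of an all-carbon analogue.

The setting, unless another is named: electronic energy, ωB97M-V/def2-TZVP//B3LYP-D3(BJ)/def2-SVP, the gas phase, with a barrier measured from the separated molecules. For the climb to the saddle point, the calculation gives an 18.3 kcal/mol barrier above the separated molecules, in electronic energy at ωB97M-V/def2-TZVP//B3LYP-D3(BJ)/def2-SVP in the gas phase. The blind forecast of 24.0 kcal/mol for the barrier in electronic energy above the separated molecules at ωB97M-V/def2-TZVP//B3LYP-D3(BJ)/def2-SVP in the gas phase came out 5.7 kcal/mol too high.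

What happens to this number when the kind of energy changes? Zero-point energy is the energy of vibration that every molecule retains in its lowest state. With that term comes a 20.5 kcal/mol barrier above the separated molecules, in electronic energy with zero-point energy at ωB97M-V/def2-TZVP//B3LYP-D3(BJ)/def2-SVP in the gas phase. Enthalpy stands next, with a 19.7 kcal/mol barrier above the separated molecules, in enthalpy at ωB97M-V/def2-TZVP//B3LYP-D3(BJ)/def2-SVP in the gas phase. Free energy brings a 33.7 kcal/mol barrier above the separated molecules, in free energy (harmonic, 1 atm) at ωB97M-V/def2-TZVP//B3LYP-D3(BJ)/def2-SVP in the gas phase. The Grimme treatment of the low modes leads to a 34.2 kcal/mol barrier above the separated molecules, in free energy (low modes after Grimme, 1 atm) at ωB97M-V/def2-TZVP//B3LYP-D3(BJ)/def2-SVP in the gas phase. A change of standard state brings a 31.8 kcal/mol barrier above the separated molecules, in free energy (harmonic, 1 M) at ωB97M-V/def2-TZVP//B3LYP-D3(BJ)/def2-SVP in the gas phase, and with the Grimme low modes a 32.4 kcal/mol barrier above the separated molecules, in free energy (low modes after Grimme, 1 M) at ωB97M-V/def2-TZVP//B3LYP-D3(BJ)/def2-SVP in the gas phase.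

What do other levels make of the same structures? One set of structures, the saddle point and the minima on both sides as optimised at B3LYP-D3(BJ)/def2-SVP, gives a barrier in electronic energy above the separated molecules in the gas phase of 14.9 kcal/mol at B3LYP-D3(BJ)/def2-SVP, 21.5 kcal/mol at B3LYP/6-31G(d), 16.2 kcal/mol at M06-2X/6-31G(d), 17.3 kcal/mol at ωB97X-D/def2-SVP and 18.3 kcal/mol at ωB97M-V/def2-TZVP. Against the geometry's own level, going from B3LYP-D3(BJ)/def2-SVP to B3LYP/6-31G(d)//B3LYP-D3(BJ)/def2-SVP, in electronic energy in the gas phase, raises the barrier, counted from the separated molecules, by 6.6 kcal/mol. The next comparison is this: going from B3LYP-D3(BJ)/def2-SVP to M06-2X/6-31G(d)//B3LYP-D3(BJ)/def2-SVP, in electronic energy in the gas phase, raises the barrier, counted from the separated molecules, by 1.3 kcal/mol. The third runs the same way: going from B3LYP-D3(BJ)/def2-SVP to ωB97X-D/def2-SVP//B3LYP-D3(BJ)/def2-SVP, in electronic energy in the gas phase, raises the barrier, counted from the separated molecules, by 2.4 kcal/mol.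

What does a surrounding continuum do? The barrier, counted from the separated molecules, moves by 0.4 kcal/mol on the way from the gas phase into a conductor-like polarizable continuum model of acetonitrile, at B3LYP-D3(BJ)/def2-SVP, in electronic energy: the two values count as about the same. With the second model of that medium, the barrier, counted from the separated molecules, moves by 0.5 kcal/mol on the way from the gas phase into the SMD (solvation model based on density) continuum model of acetonitrile, at B3LYP-D3(BJ)/def2-SVP, in electronic energy: the two values count as about the same. Then comes the other medium, where the barrier, counted from the separated molecules, moves by 0.2 kcal/mol on the way from the gas phase into a conductor-like polarizable continuum model of toluene, at B3LYP-D3(BJ)/def2-SVP, in electronic energy: the two values count as about the same. Its second model completes the round: the barrier, counted from the separated molecules, moves by 0.9 kcal/mol on the way from the gas phase into the SMD (solvation model based on density) continuum model of toluene, at B3LYP-D3(BJ)/def2-SVP, in electronic energy: the two values count as about the same.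

Where does the step lead? The path has a reaction energy that comes to -12.1 kcal/mol between the minima at the two ends of the path, in electronic energy at ωB97M-V/def2-TZVP//B3LYP-D3(BJ)/def2-SVP in the gas phase. The geometry's level has a reaction energy that comes to -7.9 kcal/mol between the minima at the two ends of the path, in electronic energy at B3LYP-D3(BJ)/def2-SVP in the gas phase. The two sides show a reaction energy that comes to -13.3 kcal/mol between the separate, relaxed molecules of the two sides, in electronic energy at ωB97M-V/def2-TZVP//B3LYP-D3(BJ)/def2-SVP in the gas phase. The blind forecast of -17.0 kcal/mol for the reaction energy in electronic energy between the separate, relaxed molecules of the two sides at ωB97M-V/def2-TZVP//B3LYP-D3(BJ)/def2-SVP in the gas phase came out 3.7 kcal/mol too low.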